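The bonds to settle in `COC[C@H:3]1[CH:9]=[CH:8][CH2:6][S@@:5](=O)[O:1]1>>COC/[CH:3]=[CH:9]/[CH:8]=[CH2:6].O=[S:5]=[O:1]` are C6-S5 and C3-O1, and both of them break. As drawn, from left to right, this step is a retro-hetero-Diels-Alder loss of sulfur dioxide from a sultine to a diene.

The reactant is a ring of six atoms, which reads round as O1, C3, C9, C8, C6 and S5. Sulfur and oxygen are neighbours in that ring: S5 carries O1 as a ring member and a second oxygen outside the ring, drawn with a double bond to S5. C3 is the ring carbon on O1, and C6 is the ring carbon on S5, a methylene end with two hydrogens. Between them lies the double bond of the ring, joining C9 and C8, each of which holds one hydrogen.

Among the ring carbons, C3 alone carries a group other than hydrogen: a methoxymethyl group, joined through its methylene carbon, which places the ether oxygen one carbon away from C3. The bonds of this group are drawn alike on both sides of the reaction. The drawing fixes the configuration at C3 and at S5. Neither centre remains in the products.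

Breaking C6-S5 frees the methylene end from sulfur, and breaking C3-O1 frees C3 from oxygen, so the ring opens into two molecules. In the same step C6-C8 rises to a double bond and C9-C3 rises to a double bond, and C8-C9 drops to a single bond. On the sulfur side, O1-S5 rises to a double bond, and S5 keeps its second oxygen, which gives sulfur dioxide. The chain of the diene reads C6, C8, C9, C3, and then the methoxymethyl group. C6 is its terminal methylene, and C3 stands at the other end of the diene, still bearing the methoxymethyl group and one hydrogen. The double bond between C3 and C9 is drawn trans, with the methoxymethyl group and C8 on opposite sides.

At the saddle point in the calculation, the reacting atoms form a ring of six atoms, and the shape is endo.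

How far a bond has come means the share that it has made of its change in Wiberg bond order between the path's two ends; energies are electronic, at B3LYP-D3(BJ)/def2-SVP, in the gas phase, counted from the minimum at the reactant end of the path. 20.1 kcal/mol is the barrier, +8.2 kcal/mol the reaction energy. The saddle point in numbers: C6-S5 2.26 Å (bond order 0.42) and C3-O1 1.99 Å (bond order 0.38). There the two breaking bonds have come 57% of their way on the mean; in its class, 276 steps computed alike, the median is 55% and eight of ten lie between 53% and 57%: this step lies at the upper edge of that span, within a point of its end. Of these steps the half with a reaction energy of +7.3 kcal/mol or under has its saddle points at a median of 54%, the other half at 56%: in this class the bonds have come less far at the saddle points of the less uphill steps; this step is of the more uphill half. Three classes, computed alike and ordered by their median reaction energies, each with that median and, behind it, the median of how far the bonds have come at its saddle points: a hydroboration of an alkyne by a free monomeric borane, boron and hydrogen adding to one side over four centres, 92 steps: -48.9 kcal/mol, 28%; a gas-phase addition of the O-H bond of a single water or alcohol molecule across a carbonyl oxide, 79 steps: -31.0 kcal/mol, 27%; this step's class, 276 steps: +7.3 kcal/mol, 55%. A next step of this step's class has 2 points to allow for around the class's median: eight of ten or more of its steps keep within that; less far the less uphill that next step is.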